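Question: given the step `C[C:6](=[C:5](O)O)[CH2:2][OH:1]>>C[C:6]([C:5](O)(O)[OH:1])=[CH2:2]`, how are C5-O1 made and C2-O1 broken, and what barrier does the step carry?

The bonds that change in this step: a carbon-oxygen bond forms, a carbon-oxygen bond breaks, a carbon-carbon single bond becomes a double bond and a carbon-carbon double bond becomes a single bond; the members of its class, steps that start from one molecule, drawn from two public data sets and recomputed here, share this pattern. In the steps of one class the same bonds change and the same ones share an atom; the members have at most 10 non-hydrogen atoms.

The bond to be made is C5-O1, and the bond to be broken is C2-O1. The reactant, `C[C:6]([CH2:2][OH:1])=[C:5](O)O`, is a single open-chain molecule of four carbons and three oxygens, neutral as drawn. Its double bond joins C5 to C6. C5 carries two hydroxyl groups and has no hydrogen of its own. C6 carries a methyl group and the methylene carbon C2. C2 has two hydrogens and carries the hydroxyl oxygen O1, which is the oxygen that changes its carbon. O1 stands on C2 in the reactant and on C5 in the product, with one single bond to carbon on each side. In the same step C5-C6 drops to a single bond and C2-C6 rises to a double bond. All four changing bonds lie among O1, C2, C6 and C5, and at the saddle point these reacting atoms form a ring of four atoms. The product, `[CH2:2]=[C:6](C)[C:5](O)(O)[OH:1]`, is an isomer of the reactant with three hydroxyl groups on C5, which now has four single bonds, and a new terminal double bond between C6 and the methylene carbon C2.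

In this class one molecule passes through the saddle point; level, geometries and harmonic frequencies: B3LYP-D3(BJ)/def2-SVP; an ideal gas, 298.15 K, 1 atm; barriers count from the minimum at the reactant end of the path. A Gibbs free energy of activation adds to the electronic barrier the changes in zero-point energy, thermal enthalpy and, times minus the temperature, entropy. The electronic barrier of this step, 57.7 kcal/mol, becomes 56.8 kcal/mol in free energy: the correction amounts to -0.9 kcal/mol. In the 284 steps counted for this class the median correction is -2.2 kcal/mol, four in five from -3.3 kcal/mol to -0.7 kcal/mol; this step's correction lies inside that range. With 2.2 kcal/mol taken off, the electronic barrier met the barrier in free energy within 1.5 kcal/mol in at least four of five counted steps; the same serves for a further step of the class. What the median correction gives here, 55.5 kcal/mol, misses the computed 56.8 kcal/mol by 1.3 kcal/mol: inside the margin.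

How often such an estimate holds was counted on some computed cases of the class; for further cases it may hold less often.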